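On seeing `N#Cc1cccc([C:2]2=[CH:8][CH2:11][CH:5]=[CH:6][CH2:3]2)c1>>N#Cc1cccc(-[c:2]2[cH:8][cH:11][cH:5][cH:6][cH:3]2)c1.[H][H]`, the forecaster thought of two hydrogens leaving the ring as one molecule. The step drawn here, read from left to right, is a loss of dihydrogen from a cyclohexa-1,4-diene to an arene. The ring that carries the cyanophenyl group has six atoms. H3 sits on C3 and H11 sits on C11, and these are the two ring carbons outside the double bonds. C3 is joined to C2 and C6, while C11 is joined to C8 and C5. The ring double bonds as drawn run from C2 to C8 and from C5 to C6, and the cyanophenyl group stands on C2. Two bonds break, C3-H3 and H11-C11, and one forms, H11-H3. The ring ends up as a benzene ring, and no bond of the cyanophenyl group changes in the drawing.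

The forecaster assumed that the step would pass through no radical or ionic intermediate. The forecaster reasoned that the cyanophenyl group should matter little for the geometry of the saddle point. The forecaster argued that the cyano group would be remote and only weakly conjugated into the diene. The forecaster judged that both departing hydrogens would sit on carbons of like type, so the two bonds to them should stretch to a like degree. The forecaster reasoned that the barrier would come from breaking two strong bonds to hydrogen while the new bond between the hydrogens would be only partly made. The stabilisation of the new ring should also be only partly felt at that point. Each breaking bond was expected to be clearly stretched at the saddle point. The new bond between the hydrogens was expected to stand well beyond its final length and still be clearly bonding. The forecaster concluded that this much bond reorganisation should make the transition state look central rather than early.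

Now the calculation. The structure at the top of the path has a single imaginary frequency of 1447i cm-1, and the path runs in one stage. What happens to the two departing hydrogens? The optimised structures start them at an H11-C11 distance of 1.11 Å at the reactant end of the path and a C3-H3 distance of 1.11 Å. At the top of the path the first of them stands at an H11-C11 distance of 1.50 Å at the transition state. The forecast of 1.45 Å for H11-C11 is 0.05 Å shorter than the calculated value and counts as a hit. Its partner comes to a C3-H3 distance of 1.50 Å. Between the two hydrogens the calculation has an H11-H3 distance of 1.03 Å. The forecast of 1.06 Å for H11-H3 is 0.03 Å longer than the calculated value and counts as a hit. The finished molecule of dihydrogen has an H11-H3 distance of 0.76 Å at the product end of the path.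

How far have the bonds come? Bond orders are Wiberg bond orders in the IAO basis and charges are IAO charges, at B3LYP-D3(BJ)/def2-SVP. The three bonds to hydrogen appear as H11-H3 with a bond order of 0.42 at the transition state, H11-C11 with a bond order of 0.46 and C3-H3 with a bond order of 0.46. Around C11 the ring has C11-C8 with a bond order of 1.20 and C11-C5 with a bond order of 1.19. Around C3 it has C2-C3 with a bond order of 1.16 and C3-C6 with a bond order of 1.19. The two drawn double bonds stand at C8-C2 with a bond order of 1.63 and C6-C5 with a bond order of 1.70. H11-C11 has made 51% of its change in bond order, and C3-H3 has made 50% of its change in bond order. H11-H3 has made 42% of its change in bond order. The three forming and breaking bonds have made 48% of their change in bond order on average. The calculation adds a synchronicity of 0.95 at the transition state. On the overall look of the structure, the blind forecast that the transition state would be central holds: the saddle point is central. Along the path H11-C11 and C3-H3 change together, and at the transition state, H11-C11 and C3-H3 are about equally far along.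

What does the step cost? Unless something else is named, an energy here is an electronic energy at ωB97M-V/def2-TZVP on geometries from B3LYP-D3(BJ)/def2-SVP in the gas phase, and a barrier is counted from the minimum at the reactant end of the path. Between its two ends the calculation has a reaction energy of -0.5 kcal/mol in electronic energy between the minima at the two ends of the path at ωB97M-V/def2-TZVP//B3LYP-D3(BJ)/def2-SVP in the gas phase. And how high is the climb? In the calculation, on the geometries optimised at B3LYP-D3(BJ)/def2-SVP, the saddle point's and those of the minima on both sides, the barrier in electronic energy above the minimum at the reactant end of the path in the gas phase comes to 46.4 kcal/mol at B3LYP-D3(BJ)/def2-SVP, 51.6 kcal/mol at M06-2X/6-31G(d), 51.1 kcal/mol at ωB97X-D/def2-SVP, 51.1 kcal/mol at ωB97X-D/def2-TZVP and 49.5 kcal/mol at ωB97M-V/def2-TZVP. The blind forecast of 43.0 kcal/mol for the barrier in electronic energy above the minimum at the reactant end of the path at ωB97M-V/def2-TZVP//B3LYP-D3(BJ)/def2-SVP in the gas phase lies 6.5 kcal/mol under the calculated value.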